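Two reacting centres stand out in `C/[N:4]=[CH:8]/[CH:7]=[CH:5]\[O:3][C:6](=O)CC#N`: the ester carbonyl carbon C6, bonded to the chain oxygen O3, and the imine nitrogen N4, which bears a methyl group and sits at the other end of a chain of three carbons, C5, C7 and C8. The step is drawn as `C/[N:4]=[CH:8]/[CH:7]=[CH:5]\[O:3][C:6](=O)CC#N>>C[N:4](/[CH:8]=[CH:7]\[CH:5]=[O:3])[C:6](=O)CC#N`. N4-C6 forms and O3-C6 breaks, and the acyl group passes from oxygen to nitrogen. Along the chain, N4-C8 drops to a single bond, C8-C7 rises to a double bond, C7-C5 drops to a single bond and C5-O3 rises to a double bond. The product `C[N:4](/[CH:8]=[CH:7]\[CH:5]=[O:3])[C:6](=O)CC#N` carries an aldehyde at C5 and an amide at N4.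

One group differs between the two members. The molecule above carries a cyanomethyl group on C6, and its partner `C/[N:4]=[CH:8]/[CH:7]=[CH:5]\[O:3][C:6](=O)C[Si](C)(C)C` carries a (trimethylsilyl)methyl group there. The varied group is thus attached directly to the atom at which both drawn bond changes happen. In each case a methylene carbon stands between C6 and the cyano group or the silicon.

From these structures one would expect the group on C6 to tune how well C6 accepts the nitrogen lone pair. The forecaster reasoned that the cyano group would pull density from the carbonyl and make C6 a better acceptor. It expected the (trimethylsilyl)methyl group to push density toward the carbonyl and leave C6 less electrophilic. The forecaster concluded that the cyanomethyl member would have the lower barrier, and it guessed a definite size for the gap.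

Unless something else is named, an energy here is an electronic energy at ωB97M-V/def2-TZVP on geometries from B3LYP-D3(BJ)/def2-SVP in the gas phase, and a barrier is counted from the reactant at its lowest located minimum. On the order of the two barriers, the blind forecast that the cyanomethyl member would have the lower barrier holds: the barrier in electronic energy above the reactant at its lowest located minimum at ωB97M-V/def2-TZVP//B3LYP-D3(BJ)/def2-SVP in the gas phase for the (trimethylsilyl)methyl member, 16.7 kcal/mol, is higher than that for the cyanomethyl member, 9.3 kcal/mol. In the calculation, the barrier in electronic energy above the reactant at its lowest located minimum at ωB97M-V/def2-TZVP//B3LYP-D3(BJ)/def2-SVP in the gas phase of the cyanomethyl member lies 7.4 kcal/mol below that of the (trimethylsilyl)methyl member. As for the size of the gap, the blind forecast of 4.0 kcal/mol for the gap by which the cyanomethyl member would lie below the other, both barriers taken in electronic energy above the reactant at its lowest located minimum at ωB97M-V/def2-TZVP//B3LYP-D3(BJ)/def2-SVP in the gas phase, came out 3.4 kcal/mol too small. Alongside these numbers, the barrier in electronic energy above the reactant at its lowest located minimum at B3LYP-D3(BJ)/def2-SVP in the gas phase for the cyanomethyl member, 6.9 kcal/mol, is lower than that for the (trimethylsilyl)methyl member, 13.7 kcal/mol. Where does each step end? The reaction energy in electronic energy between the separate, relaxed molecules of the two sides at ωB97M-V/def2-TZVP//B3LYP-D3(BJ)/def2-SVP in the gas phase for the cyanomethyl member, -5.2 kcal/mol, is lower than that for the (trimethylsilyl)methyl member, -3.3 kcal/mol.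

What do the two transition states look like at C6? By bond order is meant the Wiberg bond order in the IAO basis, at B3LYP-D3(BJ)/def2-SVP. Along the path, the transition state is early in both members. The new bond to the incoming nitrogen is the place to start. For the forming bond N4-C6, N4-C6 at the transition state of the (trimethylsilyl)methyl member, 1.86 Å, is shorter than that bond at the transition state of the cyanomethyl member, 1.90 Å. In bond order, the share of its change in bond order that N4-C6 has made at the transition state of the (trimethylsilyl)methyl member, 42%, and that at the transition state of the cyanomethyl member, 38%, are about the same. Then comes the bond that C6 gives up. For the breaking bond O3-C6, O3-C6 at the transition state of the (trimethylsilyl)methyl member, 1.58 Å, is longer than that bond at the transition state of the cyanomethyl member, 1.49 Å. In bond order, the share of its change in bond order that O3-C6 has made at the transition state of the cyanomethyl member, 25%, is smaller than that at the transition state of the (trimethylsilyl)methyl member, 32%.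

How do the barrier and the O3-C6 distance at the transition state go together in this pair?

In this pair the lower barrier in electronic energy above the reactant at its lowest located minimum at ωB97M-V/def2-TZVP//B3LYP-D3(BJ)/def2-SVP in the gas phase goes with the shorter O3-C6 distance at the transition state.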